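On first sight of the structures the forecaster reasoned that the triple bond would feel no strong electronic bias from its chain. Let us put the drawing on the board, and take our time over it: `CC[N+:2](=[CH2:5])[O-:1].CC(=O)OCC[C:9]#[CH:6]>>CC[N:2]1[CH2:5][CH:6]=[C:9](CCOC(C)=O)[O:1]1`. As drawn, from left to right, this step is a 1,3-dipolar cycloaddition of a nitrone to an alkyne. Partner A is `[CH2:5]=[N+:2]([O-:1])CC`, which bears O1, N2 and C5, and partner B is `[CH:6]#[C:9]CCOC(C)=O`, which bears C6 and C9.

We read the atoms off the drawing. In partner A, N2 bears a formal positive charge, O1 bears a formal negative charge, and N2 is double-bonded to the methylene carbon C5. In partner B, the triple bond joins the terminal carbon C6 to C9, which carries the chain with the ester group at its far end. Two bonds must form, C5-C6 and O1-C9, and a ring of five atoms closes through O1, N2, C5, C6 and C9. In the product C5-N2 drops to a single bond, and C6-C9 is drawn as a double bond.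

Now to how high the climb should be. The forecaster reasoned that the alkyne would pay for bending out of its linear shape, and that the nitrone would pay for pyramidalizing. It argued that alkynes would react a little more slowly than comparable alkenes. The forecaster concluded with one figure for the barrier. For the transition state the forecaster pictured C5-C6 as the more developed bond, since it mistook the nitrone carbon for the nucleophile toward the terminal alkyne carbon, though the nucleophilic end of a nitrone is the oxygen. It expected O1-C9 to trail and to be the longer of the two. The forecaster judged that its barrier and a strongly exothermic ring formation would make the transition state early.

Let us turn to the calculation, and settle our terms. The level is ωB97M-V/def2-TZVP//B3LYP-D3(BJ)/def2-SVP in the gas phase, the energies are given in electronic energy and a barrier is counted from the complex of the two partners, unless something else is named. We ask at once how high the climb is. The computed path has a barrier that comes to 17.5 kcal/mol in electronic energy above the complex of the two partners at ωB97M-V/def2-TZVP//B3LYP-D3(BJ)/def2-SVP in the gas phase. The blind forecast of 20.0 kcal/mol for the barrier in electronic energy above the complex of the two partners at ωB97M-V/def2-TZVP//B3LYP-D3(BJ)/def2-SVP in the gas phase lies 2.5 kcal/mol over the calculated value.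

Next we look at the saddle point itself. It carries a single imaginary frequency of 421i cm-1, and along the path the bonds change in one stage. Of the stretching of the two forming bonds in the imaginary mode, C5-C6 makes up 66%.

On the board we now mark the distances. The optimised structure has C5-C6 at 2.15 Å at the transition state. The forecast of 2.22 Å for C5-C6 is 0.07 Å longer than the calculated value and counts as a hit. The second new bond stands with O1-C9 at 2.19 Å. The forecast of 2.45 Å for O1-C9 is 0.26 Å longer than the calculated value.

We follow the path to its other end, where the ring has C5-C6 at 1.51 Å at the product end of the path and O1-C9 at 1.36 Å. The whole step comes with a -46.5 kcal/mol reaction energy in electronic energy between the minima at the two ends of the path at ωB97M-V/def2-TZVP//B3LYP-D3(BJ)/def2-SVP in the gas phase.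

How far have the bonds come at the saddle point? We need a measure for that question, and by bond order is meant the Wiberg bond order in the IAO basis, by charge the IAO charge, at B3LYP-D3(BJ)/def2-SVP. At the oxygen end of partner A we write down a charge of -0.52 e on O1 at the reactant end of the path and then a charge of -0.46 e on O1 at the transition state. The saddle point has a C5-C6 bond order of 0.37 and an O1-C9 bond order of 0.28. Among the bonds already present in the two partners it has a C5-N2 bond order of 1.39, a C6-C9 bond order of 2.49 and an N2-O1 bond order of 1.22. C5-C6 has covered 36% of the way to its product bond order, and O1-C9 has covered 26% of the way to its product bond order. On average the two forming bonds stand at 31% of their change in bond order. The blind forecast that the transition state would be early holds: this is an early transition state.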